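How do I read this step from its drawing, and what margin do I keep on a further step like it?

Begin with what sits at the reacting atoms in `CC(C)[C:1]#[N+:9][O-:8].CS[C:4]#[CH:6]>>CS[c:4]1[c:1](C(C)C)[n:9][o:8][cH:6]1`: C1 carries an isopropyl group through that group's central carbon, C4 carries a methylthio group through sulfur, and C6 carries a hydrogen. As drawn, from left to right, this step is a 1,3-dipolar cycloaddition of a nitrile oxide to an alkyne. The molecule on the left, `CC(C)[C:1]#[N+:9][O-:8]`, is the nitrile oxide: C1 is triple-bonded to N9, which bears a formal plus charge, and N9 is bonded to O8, which bears a formal minus charge. Its partner, `[CH:6]#[C:4]SC`, is a terminal alkyne, with a triple bond between C4 and C6. The product, `CS[c:4]1[cH:6][o:8][n:9][c:1]1C(C)C`, is an isoxazole, a neutral ring of five atoms: C1, N9, O8, C6 and C4. Two bonds are new on the product side: C1-C4 forms between the nitrile oxide carbon and the sulfur-bearing alkyne carbon, and O8-C6 forms between the oxygen and the alkyne carbon that bears the hydrogen. No link between two atoms is gone: C1-N9 and C4-C6, triple bonds on the left, are ring bonds on the right.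

The energies are electronic, in the gas phase; reaction energies are differences between the separate, relaxed molecules of the two sides; the geometries come from B3LYP-D3(BJ)/def2-SVP and stay the same at both levels. From B3LYP/def2-SVP to B3LYP-D3(BJ)/def2-SVP this step's reaction energy goes from -73.0 kcal/mol to -80.5 kcal/mol; that is a shift of -7.5 kcal/mol. Within the class, over 373 counted steps, the shift has its median at -6.9 kcal/mol; -8.4 kcal/mol to -5.3 kcal/mol holds eight of ten; this step, not one of those counted, lies inside that span. For a further step of this class, the estimate of the reaction energy at B3LYP-D3(BJ)/def2-SVP is the value at B3LYP/def2-SVP less 6.9 kcal/mol, usually to within 1.6 kcal/mol, as far as that span reaches from the median; that margin is on the change of level alone. On this step: -73.0 kcal/mol less 6.9 kcal/mol gives -79.9 kcal/mol, against -80.5 kcal/mol at B3LYP-D3(BJ)/def2-SVP; the difference, 0.6 kcal/mol, is inside the margin; the rule aside, 7.5 kcal/mol separates the value at B3LYP/def2-SVP from the value at B3LYP-D3(BJ)/def2-SVP.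

How often such an estimate holds was counted on some computed cases of the class; for further cases it may hold less often.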